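In `O=C1CC[N+:8](=[CH2:2])[N-:9]1.Fc1cccc([C:3]#[CH:7])c1>>O=C1CC[N:8]2[CH2:2][CH:7]=[C:3](c3cccc(F)c3)[N:9]12`, the methylene end C2 stands on the ring nitrogen N8, which carries the formal positive charge, and the ring carbonyl group stands next to N9, which carries the formal negative charge. As drawn, from left to right, this step is a 1,3-dipolar cycloaddition of an azomethine imine to an alkyne. The azomethine imine `[CH2:2]=[N+:8]1CCC(=O)[N-:9]1` is a five-membered ring of N8, N9, the carbonyl carbon and two methylene carbons; N8 and N9 are directly bonded, and the two ring methylene groups link N8 to the carbonyl carbon. C2 bears two hydrogens and is joined to N8 by a double bond outside the ring. The alkyne `[CH:7]#[C:3]c1cccc(F)c1` is terminal: C7 bears one hydrogen, and C3 bears a phenyl ring with a fluorine atom meta to the point of attachment. Two bonds form between the molecules: C2-C7 joins the methylene end to the terminal alkyne carbon, and N9-C3 joins the negatively charged nitrogen to the aryl-bearing alkyne carbon. C2-N8 drops to a single bond, and C7-C3, drawn triple in the alkyne, is drawn double in the product. In `O=C1CC[N:8]2[CH2:2][CH:7]=[C:3](c3cccc(F)c3)[N:9]12`, a new five-membered ring of N8, C2, C7, C3 and N9 shares the nitrogen-nitrogen bond with the old ring; C2 is a methylene carbon, C7 is an alkene carbon bearing one hydrogen, C3 bears the aryl ring and N9, and both nitrogens are neutral. Barriers from the separated molecules, in electronic energy, in the gas phase, on geometries optimised at B3LYP-D3(BJ)/def2-SVP. At B3LYP-D3(BJ)/def2-SVP this step's barrier is 3.2 kcal/mol, at ωB97M-V/def2-TZVP 9.0 kcal/mol: a move by +5.8 kcal/mol. Among the 392 steps of its class computed alike the median move is +5.2 kcal/mol; between +4.0 kcal/mol and +6.7 kcal/mol lie eight of ten: this step lies inside that span. The barrier at ωB97M-V/def2-TZVP of a next step computed alike is estimated by its barrier at B3LYP-D3(BJ)/def2-SVP with the class's median added, give or take 1.5 kcal/mol: it held in eight of ten or more of these steps. Left as it stands, this step's 3.2 kcal/mol at B3LYP-D3(BJ)/def2-SVP lies 5.8 kcal/mol from its barrier at ωB97M-V/def2-TZVP; the sum with the median is 8.4 kcal/mol, 0.6 kcal/mol the distance left: within the allowance. This step belongs to the 392 steps counted.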